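The forecaster reasoned at a first look that the two sides of this step should be one and the same molecule. The step as drawn is `COC(=O)O[C:6](=[CH2:9])[CH2:2][CH2:1][C:4](OC(=O)OC)=[CH2:3]>>COC(=O)O[C:6]([CH2:9][CH2:3][C:4](OC(=O)OC)=[CH2:1])=[CH2:2]`.

Which bonds have to change? C6 carries a methyl carbonate group and a double bond to C9, and C4 carries the same group and a double bond to C3. The methylene carbons C2 and C1 link the two halves. Reading across the arrow, the new bond C9-C3 forms and C2-C1 breaks. C6-C2 rises to a double bond, and C1-C4 rises to a double bond as well, while C9-C6 and C4-C3 each drop to a single bond. Counting round the atoms C9, C6, C2, C1, C4 and C3 gives a ring of six.

The step drawn here, read from left to right, is a Cope rearrangement.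

The molecules on the two sides of this step are the same, though atoms have changed places: the step is degenerate.

Where on the path should the saddle point stand? The forecaster reasoned that a molecule turning into itself must reach it exactly halfway. It concluded that the position should be central by construction, with the breaking and forming bonds equal in length.

How high should the climb be? At this saddle point the six atoms of the ring lie roughly as in the boat form of cyclohexane, not as in its chair form. The forecaster reasoned that a boat should cost more than a chair. It judged that the oxygen substituents on C6 and C4 should help through their lone pairs, since those carbons might acquire partial radical or cationic character. The forecaster expected this to lower the barrier somewhat and to pull the geometry toward shorter partial bonds. It reasoned that a carbonate oxygen should be a weaker donor than an ether oxygen because its lone pair is shared with the carbonyl, so the lowering should be moderate. The forecaster concluded with one figure for the barrier and one figure for the two partial bonds, which should be identical.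

Now the height of the climb. What follows is electronic energy with zero-point energy at ωB97M-V/def2-TZVP on geometries from B3LYP-D3(BJ)/def2-SVP in the gas phase, with each barrier counted from the minimum at the reactant end of the path, wherever nothing else is named. The calculation gives a 43.7 kcal/mol barrier at ωB97M-V/def2-TZVP//B3LYP-D3(BJ)/def2-SVP in the gas phase, in electronic energy with zero-point energy, above the minimum at the reactant end of the path. The blind forecast of 38.0 kcal/mol for the barrier in electronic energy with zero-point energy above the minimum at the reactant end of the path at ωB97M-V/def2-TZVP//B3LYP-D3(BJ)/def2-SVP in the gas phase lies 5.7 kcal/mol under the calculated value.

How long are the two partial bonds at the saddle point? The optimised structure has C9-C3 at 2.12 Å at the transition state. The forecast of 2.03 Å for C9-C3 is 0.09 Å shorter than the calculated value and counts as a hit. The bond that has to go starts from C2-C1 at 1.55 Å at the reactant end of the path, and the saddle point has C2-C1 at 2.14 Å at the transition state. The forecast of 2.03 Å for C2-C1 is 0.11 Å shorter than the calculated value and counts as a hit.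

What do the charges do on the two methylene ends that join? Bond orders are Wiberg bond orders in the IAO basis and charges are IAO charges, at B3LYP-D3(BJ)/def2-SVP. The end C9 appears as C9 with a charge of -0.34 e at the reactant end of the path and then as C9 with a charge of -0.30 e at the transition state. Its partner appears as C3 with a charge of -0.34 e at the reactant end of the path and then as C3 with a charge of -0.28 e at the transition state.

Finally, what does the transition state look like, and where does it stand on the path? The motion across the saddle point is a mode with a single imaginary frequency of 514i cm-1. The ring at that point has C9-C3 with a bond order of 0.45 at the transition state and C2-C1 with a bond order of 0.45. Next to them stand C6-C2 with a bond order of 1.41 and C1-C4 with a bond order of 1.41. The remaining two bonds of the ring come to C9-C6 with a bond order of 1.41 and C4-C3 with a bond order of 1.41. In terms of progress, C9-C3 has made 46% of its change in bond order, and C2-C1 has made 54% of its change in bond order. On average the two forming and breaking bonds stand at 50% of their change in bond order. The calculation assigns the step a synchronicity of 0.91 at the transition state. Along the path the bonds change in one stage. The blind forecast that the transition state would be central holds: this is a central transition state.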